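Student: Which bonds change when this sulfenic acid meets this alkyne, where does the transition state lie, and how high is the barrier?

Tutor: Let us take it slowly, and let us begin with the drawing itself: `[CH:5]#[CH:6].C1CC([S:9][OH:2])C1>>C1CC([S@:9]([CH:6]=[CH2:5])=[O:2])C1`. On the left stand two molecules. In one of them, C5 and C6 are joined by a triple bond, and each of the two carries one hydrogen of its own. The other molecule holds a four-membered carbon ring. S9 sits on that ring and also carries O2, and O2 in turn carries H2. On the right stands one molecule. S9 is still on the ring and still carries O2, now drawn with a double bond to it, and S9 also carries C6. C5 and C6 are drawn with a double bond, and C5 now bears the former H2 in addition to its own hydrogen. Reading the two sides against each other, two bonds form, C5-H2 and C6-S9, and one breaks, O2-H2. The step drawn here, read from left to right, is a syn addition of a sulfenic acid to an alkyne over five centres, giving the vinyl sulfoxide.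

The drawing alone leaves the height of the barrier and the place of the transition state open, and for those we need the calculation. Two conventions come with it. Energies are given in electronic energy at B3LYP-D3(BJ)/def2-SVP in the gas phase and a barrier is counted from the complex of the two partners, unless something else is named. As for the bonds, the bond orders are of Wiberg's kind, in the IAO basis and the charges are IAO charges.

Now look at the three bonds C5-H2, C6-S9 and O2-H2, with an eye on H2 and S9. Once 4% of the stretch of the path in which the bonds change lies behind, the electronic energy at B3LYP-D3(BJ)/def2-SVP in the gas phase has come to 5.9 kcal/mol above the complex of the two partners; C5-H2 measures 1.93 Å (bond order 0.06), C6-S9 measures 2.78 Å (0.08), O2-H2 measures 0.99 Å (0.80).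

Where does the transition state lie? The transition state lies at 51% of the stretch of the path in which the bonds change. How high is the barrier at that point? The calculation gives a 14.5 kcal/mol barrier at B3LYP-D3(BJ)/def2-SVP in the gas phase, in electronic energy, above the complex of the two partners. Beside it stands an 18.3 kcal/mol barrier at ωB97M-V/def2-TZVP//B3LYP-D3(BJ)/def2-SVP in the gas phase, in electronic energy, above the complex of the two partners. Is the transition state early or late? Early or late is judged here by the bond orders: on average the three forming and breaking bonds have come 37% of their way at the transition state (early under 40%, late over 60%), which makes it early; the place on the way, in per cent of the stretch, is a second measure. Along the path the bonds change in one stage.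

Return now to C5-H2, C6-S9 and O2-H2, and look at H2 in particular. Once 99% of the stretch of the path in which the bonds change lies behind, the electronic energy at B3LYP-D3(BJ)/def2-SVP in the gas phase has come to 15.5 kcal/mol below the complex of the two partners; C5-H2 measures 1.10 Å (bond order 0.89), C6-S9 measures 1.97 Å (0.81), O2-H2 measures 1.98 Å (0.04). At 99% of that stretch the path is not yet at its end: the energy there lies 6.9 kcal/mol above the minimum at the product end of the path. The step has a reaction energy of -22.4 kcal/mol at B3LYP-D3(BJ)/def2-SVP in the gas phase, in electronic energy, between the minima at the two ends of the path.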